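`C(C)OC(=O)N1CCN(c2[cH:3][cH:1]c3c(n2)nc(N2CCN(C(=O)OCC)CC2)c(c3)-c2ccccc2)CC1.[CH3:4]`

I need C3-C4 to form in `C(C)OC(=O)N1CCN(c2[cH:3][cH:1]c3c(n2)nc(N2CCN(C(=O)OCC)CC2)c(c3)-c2ccccc2)CC1.[CH3:4]>>N1(C(=O)OCC)CCN(C2[C@@H:3]([CH3:4])[CH:1]c3cc(c(N4CCN(CC4)C(OCC)=O)nc3N=2)-c2ccccc2)CC1`, and nothing breaks. What happens here is an addition of a small carbon radical to a carbon of a six-membered aromatic ring. Now I read the atoms. C4 is the methyl carbon. C3 is a ring carbon with one hydrogen. It is bonded to C1 and to the ring carbon that carries a piperazine nitrogen. C1 also has one hydrogen, and its other ring neighbour is a fusion carbon of the two six-membered rings. The phenyl group stands on the other ring, beside the carbon with the second piperazine. Each piperazine has an ethyl carbamate on its other nitrogen.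

Next, the product as drawn. C3 holds a hydrogen, the methyl group, C1 and the carbon with the piperazine. It is a stereocentre. C3-C1 becomes single. C1 keeps its hydrogen and carries the unpaired electron. The carbon with the piperazine now has a double bond to a ring nitrogen.

That gives me two open questions. How close is C4 to C3 at the saddle? How much has C3-C1 changed there?

The transition state has C3-C4 of length 2.24 Å at the transition state and C3-C1 at 1.38 Å at the transition state. I set the second distance beside C3-C1 of length 1.36 Å at the reactant end of the path and C3-C1 at 1.49 Å at the end of the path. For the new bond I note C3-C4 at 1.54 Å at the product end.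

Now the energy. For the height of this step, gas-phase free energy (298 K and 1 atm, Grimme's treatment of low modes) is meant, measured from the separate molecules. The neural network potential OrbMol v2 gave the coordinates and energies. The methyl radical and the substrate face an 18.4 kcal/mol barrier. Where does the step finish? The calculation returns a reaction energy that comes to -8.9 kcal/mol between the separate, relaxed molecules of the two sides. The path started from a single initial conformer. The potential was built to copy ωB97M-V with def2-TZVPD. One shift fitted to DFT on similar steps raised the energy of the separated reactants by four tenths of a kcal/mol.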